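Read from the structures, the reaction `FC(F)(F)/[CH:4]=[CH:7]/[CH:2]=[CH2:3].COC(=O)[CH:5]=[CH2:9]>>COC(=O)[C@@H:5]1[CH2:3][CH:2]=[CH:7][C@H:4](C(F)(F)F)[CH2:9]1` carries a trifluoromethyl group on C4, one end of the diene, while the other end, C3, is a methylene end. On the partner, the methoxycarbonyl group is bonded to C5, and C9 is a methylene end. The bonds C3-C5 and C4-C9 form, so a six-membered ring closes. C2-C7 rises to a double bond; C3-C2, C7-C4 and C5-C9 each drop to a single bond. The step drawn here, read from left to right, is a Diels-Alder reaction. The transition state examined here is endo, with the methoxycarbonyl group as the reference group, and its reacting atoms form a ring of six atoms.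

From the structures alone, the forecaster reasoned that the trifluoromethyl group would pull density out of the diene. The ester group was expected to withdraw density from its own partner and to leave the two poorly matched. The forecaster thought the placing of the two groups on the new ring unfavourable to the polarization of the partners. The barrier was expected to stand above that of the unsubstituted diene with the same ester. The forecaster argued that trading two pi bonds for two sigma bonds should make the step strongly downhill. Some of that gain should go with the lost conjugation of the trifluoromethyl-bearing alkene.

Throughout what follows, energies are given in electronic energy at ωB97M-V/def2-TZVP//B3LYP-D3(BJ)/def2-SVP in the gas phase, unless something else is named, and a barrier is counted from the separated molecules. The calculation finds a barrier of 16.7 kcal/mol in electronic energy above the separated molecules at ωB97M-V/def2-TZVP//B3LYP-D3(BJ)/def2-SVP in the gas phase. On the height of the saddle point, the blind forecast of 24.5 kcal/mol for the barrier in electronic energy above the separated molecules at ωB97M-V/def2-TZVP//B3LYP-D3(BJ)/def2-SVP in the gas phase was 7.8 kcal/mol too high.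

The first correction brings a barrier of 18.5 kcal/mol in electronic energy with zero-point energy above the separated molecules at ωB97M-V/def2-TZVP//B3LYP-D3(BJ)/def2-SVP in the gas phase. The next kind of energy yields a barrier of 17.7 kcal/mol in enthalpy above the separated molecules at ωB97M-V/def2-TZVP//B3LYP-D3(BJ)/def2-SVP in the gas phase. The free energy of activation is the difference in Gibbs free energy between the transition state and the separated molecules, the quantity that enters a rate constant. The harmonic treatment gives a barrier of 32.1 kcal/mol in free energy (harmonic, 1 atm) above the separated molecules at ωB97M-V/def2-TZVP//B3LYP-D3(BJ)/def2-SVP in the gas phase. Another handling of the low modes gives a barrier of 32.9 kcal/mol in free energy (low modes after Grimme, 1 atm) above the separated molecules at ωB97M-V/def2-TZVP//B3LYP-D3(BJ)/def2-SVP in the gas phase. The change of standard state brings a barrier of 30.3 kcal/mol in free energy (harmonic, 1 M) above the separated molecules at ωB97M-V/def2-TZVP//B3LYP-D3(BJ)/def2-SVP in the gas phase. The same change applied to the Grimme value brings a barrier of 31.0 kcal/mol in free energy (low modes after Grimme, 1 M) above the separated molecules at ωB97M-V/def2-TZVP//B3LYP-D3(BJ)/def2-SVP in the gas phase.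

The path ends in a reaction energy in electronic energy between the minima at the two ends of the path at ωB97M-V/def2-TZVP//B3LYP-D3(BJ)/def2-SVP in the gas phase that comes to -43.2 kcal/mol. The geometry method has a reaction energy in electronic energy between the minima at the two ends of the path at B3LYP-D3(BJ)/def2-SVP in the gas phase that comes to -41.9 kcal/mol. The two sides show a reaction energy in electronic energy between the separate, relaxed molecules of the two sides at ωB97M-V/def2-TZVP//B3LYP-D3(BJ)/def2-SVP in the gas phase that comes to -48.5 kcal/mol. The blind forecast of -37.0 kcal/mol for the reaction energy in electronic energy between the separate, relaxed molecules of the two sides at ωB97M-V/def2-TZVP//B3LYP-D3(BJ)/def2-SVP in the gas phase was 11.5 kcal/mol too high.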